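Start with the groups around the reacting atoms in `CC[C:3](=[O:9])/[CH:1]=[C:6](/C)[O:8][C:4](=O)c1ccccc1F>>CC/[C:3]([O:9][C:4](=O)c1ccccc1F)=[CH:1]/[C:6](C)=[O:8]`. On the left, C3 is a ketone carbon: it carries an ethyl group and a double bond to O9. C3 is joined to C1, a carbon with one hydrogen. C1 is double-bonded to C6, and C6 carries a methyl group and O8. O8 is bonded to the acyl carbon C4, and C4 has its own carbonyl oxygen and a benzene ring with a fluorine on the carbon next to the point of attachment. On the right, that acyl group is bonded to O9, and C6 has become the ketone carbon, with O8 as its carbonyl oxygen.

The step drawn here, read from left to right, is a 1,5-shift of an acyl group between the two oxygens of an enol ester of a 1,3-dicarbonyl compound.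

Between the two drawings, O9-C4 forms and O8-C4 breaks. C3-C1 rises to a double bond and C6-O8 gains double-bond character. O9-C3 drops to a single bond, and so does C1-C6. The two sides differ in which end has the ethyl group and which end has the methyl group.

The saddle point and the minima on both sides were optimised at B3LYP-D3(BJ)/def2-SVP, and every other level here is a single point on those geometries. How high is the barrier for this acyl transfer? How far does that figure differ from level to level? And what separates the two sides in energy?

The level is B3LYP-D3(BJ)/def2-SVP in the gas phase and the energies are given in electronic energy, unless something else is named; a barrier is counted from the reactant at its lowest located minimum. The level of the geometry itself gives a barrier in electronic energy above the reactant at its lowest located minimum at B3LYP-D3(BJ)/def2-SVP in the gas phase that comes to 12.9 kcal/mol. Next in line is a barrier in electronic energy above the reactant at its lowest located minimum at B3LYP/def2-SVP//B3LYP-D3(BJ)/def2-SVP in the gas phase that comes to 13.0 kcal/mol. Another functional and another basis set on the same structures bring a barrier in electronic energy above the reactant at its lowest located minimum at M06-2X/def2-TZVP//B3LYP-D3(BJ)/def2-SVP in the gas phase that comes to 16.0 kcal/mol. The remaining level gives a barrier in electronic energy above the reactant at its lowest located minimum at PBE0-D3(BJ)/def2-TZVP//B3LYP-D3(BJ)/def2-SVP in the gas phase that comes to 11.9 kcal/mol.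

Now the two ends of the step. The level of the geometry gives a reaction energy of 0.5 kcal/mol in electronic energy between the separate, relaxed molecules of the two sides at B3LYP-D3(BJ)/def2-SVP in the gas phase. Next comes a reaction energy of 1.0 kcal/mol in electronic energy between the separate, relaxed molecules of the two sides at B3LYP/def2-SVP//B3LYP-D3(BJ)/def2-SVP in the gas phase. The calculation then has a reaction energy of 0.4 kcal/mol in electronic energy between the separate, relaxed molecules of the two sides at M06-2X/def2-TZVP//B3LYP-D3(BJ)/def2-SVP in the gas phase. The remaining level gives a reaction energy of 0.4 kcal/mol in electronic energy between the separate, relaxed molecules of the two sides at PBE0-D3(BJ)/def2-TZVP//B3LYP-D3(BJ)/def2-SVP in the gas phase.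

That leaves the barrier shifts against the level of the geometry, taken in the same order. To begin with, in electronic energy in the gas phase, the change from B3LYP-D3(BJ)/def2-SVP to B3LYP/def2-SVP//B3LYP-D3(BJ)/def2-SVP moves the barrier, counted from the reactant at its lowest located minimum, by 0.1 kcal/mol, which counts as about the same. Next, in electronic energy in the gas phase, the change from B3LYP-D3(BJ)/def2-SVP to M06-2X/def2-TZVP//B3LYP-D3(BJ)/def2-SVP raises the barrier, counted from the reactant at its lowest located minimum, by 3.1 kcal/mol. Finally, in electronic energy in the gas phase, the change from B3LYP-D3(BJ)/def2-SVP to PBE0-D3(BJ)/def2-TZVP//B3LYP-D3(BJ)/def2-SVP moves the barrier, counted from the reactant at its lowest located minimum, by 1.0 kcal/mol, which counts as about the same.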